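What barrier and what transition state belong to the step `C[C@H:6]1[CH:7]=[CH:8][CH2:9][O:1][S@:2]1=O>>C/[CH:6]=[CH:7]\[CH:8]=[CH2:9].O=[S:2]=[O:1]`?

On first seeing these structures the forecaster thought that the two breaking bonds would behave very differently. The drawing gives the grounds for a comparison. The reactant is a six-membered ring: S2 is bonded to C6 and to O1, O1 to C9, C9 to C8, C8 to C7, and C7 back to C6. A double bond joins C7 and C8, a methyl group sits on C6, and S2 carries a second oxygen outside the ring. The drawing takes this ring apart into the diene `[CH2:9]=[CH:8]/[CH:7]=[CH:6]\C` and `O=[S:2]=[O:1]`. C6-S2 breaks and C9-O1 breaks. C6-C7 rises to a double bond, C8-C9 rises to a double bond, C7-C8 drops to a single bond, and O1-S2 rises to a double bond.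

The forecaster reasoned that C6-S2 was long and weak to begin with. It reasoned that the methyl group on C6 would stabilize radical or cationic character as that bond loosened. The forecaster expected C6-S2 to be stretched well beyond its normal value at the transition state. One would expect C9-O1 to be a strong bond on an unsubstituted carbon. The forecaster expected C9-O1 to be stretched by a smaller fraction. It reasoned that sulfur dioxide was a very stable departing molecule and that the diene gained conjugation. The forecaster inferred that the step should cost only a modest energy. The forecaster pictured both bonds partly broken and the sulfur-oxygen bond only beginning to shorten, and it expected a transition state roughly midway along the path.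

The step drawn here, read from left to right, is a retro-hetero-Diels-Alder loss of sulfur dioxide from a sultine to a diene. The path has a single stage.

The carbon-sulfur bond is the first question. The path opens with a C6-S2 distance of 1.87 Å at the reactant end of the path and reaches a C6-S2 distance of 2.47 Å at the transition state. The forecast of 2.45 Å for C6-S2 is 0.02 Å shorter than the calculated value and counts as a hit.

The carbon-oxygen bond is the second question. Here the path opens with a C9-O1 distance of 1.43 Å at the reactant end of the path and reaches a C9-O1 distance of 1.89 Å at the transition state. The forecast of 2.05 Å for C9-O1 is 0.16 Å longer than the calculated value.

The next question concerns the electrons at the saddle point. The bond orders are of Wiberg's kind, in the IAO basis and the charges are IAO charges, at B3LYP-D3(BJ)/def2-SVP. Around the carbon chain the calculation finds a bond order of 1.38 for C6-C7 at the transition state, a bond order of 1.35 for C8-C9 and a bond order of 1.47 for C7-C8. At the sulfur end the structure has a bond order of 1.10 for O1-S2. For the two bonds that break, the bond order of C9-O1 at the transition state, 0.46, is larger than that of C6-S2, 0.35. C6-S2 stands at 60% of its change in bond order at the transition state, and C9-O1 stands at 52% of its change in bond order. On average the two breaking bonds stand at 56% of their change in bond order. The blind forecast that the transition state would be central holds: this is a central transition state.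

The energy remains to be answered. Barriers are counted from the minimum at the reactant end of the path; unless something else is named they are given in electronic energy, in the gas phase, at ωB97M-V/def2-TZVP//B3LYP-D3(BJ)/def2-SVP. Between the two ends of the step stands a 7.0 kcal/mol reaction energy in electronic energy between the minima at the two ends of the path at ωB97M-V/def2-TZVP//B3LYP-D3(BJ)/def2-SVP in the gas phase. The climb comes out as a 32.3 kcal/mol barrier in electronic energy above the minimum at the reactant end of the path at ωB97M-V/def2-TZVP//B3LYP-D3(BJ)/def2-SVP in the gas phase. The blind forecast of 25.0 kcal/mol for the barrier in electronic energy above the minimum at the reactant end of the path at ωB97M-V/def2-TZVP//B3LYP-D3(BJ)/def2-SVP in the gas phase lies 7.3 kcal/mol under the calculated value.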